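`[CH:1]#[N+:9][O-:7].FC(F)(F)[CH:6]=[O:2]`

Five atoms make up the ring in which the bonds change: C1, N9 and O7 of `[CH:1]#[N+:9][O-:7]`, and C6 and O2 of the carbonyl group in `FC(F)(F)[CH:6]=[O:2]`. The trifluoromethyl member is drawn as `[CH:1]#[N+:9][O-:7].FC(F)(F)[CH:6]=[O:2]>>FC(F)(F)[C@@H:6]1[O:7][N:9]=[CH:1][O:2]1`, and the hydrogen member as `[CH:1]#[N+:9][O-:7].[CH2:6]=[O:2]>>[CH:1]1=[N:9][O:7][CH2:6][O:2]1`. In both, two bonds form, C1-O2 and O7-C6, and the ring closes.

The two reactions differ in one group and in nothing else: the trifluoromethyl group on C6 in one, a hydrogen in its place in the other. That group sits directly on a reacting atom, the carbon that gains the bond to O7 and already holds O2. What does the group on C6 do to the barrier? Does it touch O7-C6, the new bond at its own carbon, or C1-O2, the new bond at the other end of the carbonyl group, or both? And what charge does C6 carry once the two molecules have come close?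

Energies are given in electronic energy at ωB97M-V/def2-TZVP//B3LYP-D3(BJ)/def2-SVP in the gas phase, unless something else is named, and a barrier is counted from the separated molecules. In the calculation, going from the hydrogen member to the trifluoromethyl member lowers the barrier in electronic energy above the separated molecules at ωB97M-V/def2-TZVP//B3LYP-D3(BJ)/def2-SVP in the gas phase by 2.9 kcal/mol, from 13.2 kcal/mol to 10.3 kcal/mol.

The two transition states can now be laid side by side. The bond orders are of Wiberg's kind, in the IAO basis and the charges are IAO charges, at B3LYP-D3(BJ)/def2-SVP. The question turns to O7-C6, the new bond that reaches the carbon bearing the group. For this bond, O7-C6 at the transition state of the trifluoromethyl member, 2.06 Å, is shorter than that bond at the transition state of the hydrogen member, 2.12 Å. The atom that carries the group is the next place to look: the charge on C6 at the transition state of the trifluoromethyl member, 0.17 e, is more positive than that at the transition state of the hydrogen member, 0.09 e. Then comes the other new bond, C1-O2, along with the charges on the remaining reacting atoms: the two members are about the same in the C1-O2 distance, the charge on C1, the charge on O7 and the charge on O2, all at the transition state.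

Within each structure the two new bonds can be set against each other. O7-C6 at the transition state of the hydrogen member, 2.12 Å, is longer than C1-O2, 1.96 Å, and O7-C6 at the transition state of the trifluoromethyl member, 2.06 Å, is longer than C1-O2, 1.99 Å. How far has each bond come? O7-C6 and C1-O2 are about equally far along at the transition state of the hydrogen member, and O7-C6 and C1-O2 are about equally far along at the transition state of the trifluoromethyl member. Along the path, the transition state is early in both members.

The step ends in the five-membered rings `FC(F)(F)[C@H]1OC=NO1` and `C1=NOCO1`. For these end points, the reaction energy in electronic energy between the separate, relaxed molecules of the two sides at ωB97M-V/def2-TZVP//B3LYP-D3(BJ)/def2-SVP in the gas phase for the trifluoromethyl member, -43.4 kcal/mol, is lower than that for the hydrogen member, -41.9 kcal/mol. A second pair of barriers closes the comparison: the barrier in electronic energy above the separated molecules at B3LYP-D3(BJ)/def2-SVP in the gas phase for the hydrogen member, 11.7 kcal/mol, is higher than that for the trifluoromethyl member, 8.6 kcal/mol.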